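The forecaster could see the two structures and the bonds that change. The calculation stayed hidden from it: no energy, no length, no bond order. The reaction as drawn is `C=C[N:5]=[N+:8]=[N-:7].C/[CH:4]=[CH:1]/C>>C=C[N:5]1[N:8]=[N:7][C@@H:1](C)[C@@H:4]1C`.

As drawn, from left to right, this step is a 1,3-dipolar cycloaddition of an azide to an alkene.

Partner A is `C=C[N:5]=[N+:8]=[N-:7]`, which bears N5, N7 and N8, and partner B is `C/[CH:4]=[CH:1]/C`, which bears C1 and C4. N5 carries the vinyl group, N7 is the terminal nitrogen of the chain, and N8 stands between them. Each alkene carbon, C1 and C4, carries one methyl group, and the alkene is drawn trans. N5-C4 and N7-C1 are the new bonds, and with them a five-membered ring closes.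

How high should the climb be? The forecaster reasoned that the two methyl groups would make the alkene somewhat electron-rich. It expected the filled orbital of the alkene to feed the empty orbital of the azide. The forecaster judged that conjugation with the vinyl group would make the azide a little less reactive. It thought that the methyl groups would add a further cost as the nitrogens approach. The forecaster concluded that these two costs would lift its estimate a little.

What should the saddle point look like? The forecaster reasoned that an alkene with one methyl on each carbon would give a fairly synchronous structure. It expected N5-C4 to be a little longer than N7-C1, because N7 would carry more of the reactive character and N5 would bear the vinyl group. The forecaster concluded that the transition state would be central.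

Now the climb itself. The setting, unless another is named: electronic energy, ωB97M-V/def2-TZVP//B3LYP-D3(BJ)/def2-SVP, the gas phase, with a barrier measured from the separated molecules. With the saddle point and the minima on both sides kept as optimised at B3LYP-D3(BJ)/def2-SVP, the barrier in electronic energy above the separated molecules in the gas phase comes to 14.1 kcal/mol at B3LYP-D3(BJ)/def2-SVP, 12.8 kcal/mol at B3LYP-D3(BJ)/6-31G(d), 18.2 kcal/mol at M06-2X/6-31G(d), 17.3 kcal/mol at PBE0-D3(BJ)/def2-TZVP and 20.9 kcal/mol at ωB97M-V/def2-TZVP. The blind forecast of 23.0 kcal/mol for the barrier in electronic energy above the separated molecules at ωB97M-V/def2-TZVP//B3LYP-D3(BJ)/def2-SVP in the gas phase turned out 2.1 kcal/mol too high.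

What does the climb ask of each molecule? Each one must change shape on the way to the saddle point, and the two shapes then meet. The electronic distortion energy of partner A at B3LYP-D3(BJ)/def2-SVP in the gas phase, 22.3 kcal/mol, is larger than that of partner B, 7.7 kcal/mol. The two bent molecules meet with an electronic interaction energy of -16.0 kcal/mol between the two distorted partners at the transition state at B3LYP-D3(BJ)/def2-SVP in the gas phase.

The next question concerns the bond between N5 and C4. The optimised structure has an N5-C4 distance of 2.20 Å at the transition state. The forecast of 2.22 Å for N5-C4 turned out 0.02 Å too long, which counts as a hit.

Then comes the other new bond, with an N7-C1 distance of 2.13 Å. The forecast of 2.15 Å for N7-C1 turned out 0.02 Å too long, which counts as a hit.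

Where does the path end? The ring of the product closes with an N5-C4 distance of 1.47 Å at the product end of the path and an N7-C1 distance of 1.49 Å. The step as a whole comes with a -34.2 kcal/mol reaction energy at ωB97M-V/def2-TZVP//B3LYP-D3(BJ)/def2-SVP in the gas phase, in electronic energy, between the separate, relaxed molecules of the two sides.

One more measure remains, and it looks at the electrons shared between the atoms. Bond orders are Wiberg bond orders in the IAO basis and charges are IAO charges, at B3LYP-D3(BJ)/def2-SVP. How far have the bonds come at the saddle point? The new bonds stand with an N5-C4 bond order of 0.29 at the transition state and an N7-C1 bond order of 0.36. The bonds inherited from the two molecules stand with an N5-N8 bond order of 1.38, a C4-C1 bond order of 1.52 and an N8-N7 bond order of 2.09. N5-C4 has covered 31% of the way to its product bond order, and N7-C1 has covered 37% of the way to its product bond order. On average the two forming bonds stand at 34% of their change in bond order. The blind forecast that the transition state would be central does not hold: the saddle point is early.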